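What has to change in this reaction, atom by atom, and what barrier does it have: `CC(=O)[N-:2][N+:7](C)=[CH2:4].C[C:6]#[C:3]Br>>CC(=O)[N:2]1[N:7](C)[CH2:4][C:6](C)=[C:3]1Br`?

Two bonds have to be made, C4-C6 and N2-C3, and two existing bonds give up order: C4-N7 drops to a single bond, and C6-C3 drops to a double bond. As drawn, from left to right, this step is a 1,3-dipolar cycloaddition of an azomethine imine to an alkyne.

Let us take the molecules in turn. One partner, `[CH2:4]=[N+:7](C)[N-:2]C(C)=O`, is an open chain whose three reacting atoms are N2, N7 and C4. N2 carries the formal negative charge and an acetyl group. N7 carries the formal positive charge and a methyl group, and it is joined to N2 by a single bond and to C4 by a double bond. C4 is a methylene end with two hydrogens.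

The other partner, `C[C:6]#[C:3]Br`, is an alkyne. Its triple bond joins C6 and C3; C6 bears a methyl group and C3 bears a bromine atom. Each end of the chain meets one end of the alkyne: the methylene carbon C4 bonds to the methyl-bearing carbon C6, and the acetyl-bearing nitrogen N2 bonds to the bromine-bearing carbon C3.

The product, `CC(=O)[N:2]1[C:3](Br)=[C:6](C)[CH2:4][N:7]1C`, has a new five-membered ring made up of N2, N7, C4, C6 and C3, and both formal charges are gone. C4 is now a ring methylene between N7 and C6, and C3 now bears both N2 and the bromine atom.

On geometries from B3LYP-D3(BJ)/def2-SVP throughout: electronic energies in the gas phase, with barriers from the separated molecules. From B3LYP/def2-SVP to B3LYP-D3(BJ)/def2-SVP this step's barrier goes from 18.2 kcal/mol to 8.6 kcal/mol: by -9.6 kcal/mol. For that change the class's median is -7.6 kcal/mol over 53 steps computed alike; eight of ten lie between -9.3 kcal/mol and -6.8 kcal/mol; this step lies under the lower end of that span. A next step of this class computed alike: its barrier at B3LYP/def2-SVP plus the class's median, give or take 1.7 kcal/mol, is what to expect at B3LYP-D3(BJ)/def2-SVP: it held in eight of ten or more of these steps. This step's own sum, 10.6 kcal/mol, misses its barrier at B3LYP-D3(BJ)/def2-SVP by 2.0 kcal/mol: more than the allowance; with nothing added the two barriers lie 9.6 kcal/mol apart; this step is one of the 53 steps counted.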